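`C[Si](C)(C)[C:1]1=[C:5](C(F)(F)F)[O:2][C:7](=[O:3])[C:4]1=O>>C[Si](C)(C)[C:1]([C:5](C(F)(F)F)=[O:2])=[C:4]=O.[C-:7]#[O+:3]`

`CC[C:1]1=[C:5](C(F)(F)F)[O:2][C:7](=[O:3])[C:4]1=[O:8]>>CC[C:1]([C:5](C(F)(F)F)=[O:2])=[C:4]=[O:8].[C-:7]#[O+:3]`

The pair shown is made of two reactions of a single class: from left to right as drawn, a loss of carbon monoxide from a furan-2,3-dione to an alpha-oxoketene each time.

The single change between the two structures is the group on C1: the trimethylsilyl member carries a trimethylsilyl group there, attached through silicon, and the ethyl member carries an ethyl group, attached through its methylene carbon. On the left-hand side of each reaction stands one molecule, a five-membered ring with one oxygen atom in it. The ring runs from C1 through C5, O2, C7 and C4 back to C1. C1 and C5 share a double bond, C5 bears the trifluoromethyl group, and C7 and C4 are each carbonyl carbons, with O3 as the carbonyl oxygen on C7. On the right-hand side stand two molecules: the alpha-oxoketene and carbon monoxide, the latter made up of C7 and O3. Two bonds break, O2-C7 and C7-C4, in both reactions. The right-hand side has no bond between atoms that are unbonded on the left-hand side; its new features are bonds of another order. O2-C5 rises to a double bond, C4-C1 rises to a double bond, C7-O3 rises to a triple bond, and C1-C5 drops to a single bond. The changed group sits directly on an atom whose bonds change, on both sides: C1 is an end of C4-C1 and of C1-C5. That same atom is next to C4, an end of the broken C7-C4, and is an end of neither broken bond. On the right-hand side the group belongs to the alpha-oxoketene, and carbon monoxide holds no part of it.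

What is compared throughout is the electronic reaction energy at B3LYP-D3(BJ)/def2-SVP; lower means further towards the negative; at 1.0 kcal/mol or less apart, two reaction energies are too close to call; the structures of reactants and products were optimised once, in the gas phase, and both media use them; for both members the reaction energy is taken between the separate, relaxed molecules of the two sides, right-hand side less left-hand side.

The trimethylsilyl member's reaction energy in the gas phase amounts to 10.4 kcal/mol, the ethyl member's to 18.4 kcal/mol; the difference comes to 8.0 kcal/mol, and the lower value belongs to the trimethylsilyl member.

The reaction energies in a conductor-like polarizable continuum model of toluene are 10.9 kcal/mol (the trimethylsilyl member) and 18.9 kcal/mol (the ethyl member); the difference comes to 8.0 kcal/mol, and the lower value belongs to the trimethylsilyl member.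

Subtracting the trimethylsilyl member's reaction energy from the ethyl member's gives the energy of a formal exchange: the ethyl member's reaction forwards, the trimethylsilyl member's backwards.

The shifts from the gas phase to the conductor-like model of toluene are +0.5 kcal/mol (the trimethylsilyl member) and +0.5 kcal/mol (the ethyl member): the difference stays at +8.0 kcal/mol, the same to the tenth.

Within the class (341 counted pairs from 235 reactions), the median shift of a reaction energy is 0.9 kcal/mol in size, the median change of a difference 0.2 kcal/mol; eight in ten differences change by 0.5 kcal/mol or less; a lower member is named in the gas phase in 196 pairs; in the conductor-like model of toluene that member stays lower in 190, gives way in none, and the call is too close in 6; this pair is part of that count.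

For one more pair from the class, no correction is applied: the difference in the gas phase is taken over in the conductor-like model of toluene, and eight times out of ten that misses by 0.5 kcal/mol or less; the lower member stays the lower in 190 of 196 pairs that can be ranked; one reaction energy alone shifts by 0.9 kcal/mol in the median, at least double the 0.2 kcal/mol of a difference; the accuracy of the continuum model is not what these counts test.

The rule holds exactly here: the difference is the same to the tenth at both settings; the trimethylsilyl member stays the lower member, in the gas phase and in the conductor-like model of toluene.

How often such an estimate holds was counted on some computed cases of the class; for further cases it may hold less often.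

The gas-phase reaction energies are better taken from ωB97M-V/def2-TZVP, which on the same geometries gives +3.1 kcal/mol for the trimethylsilyl member and +11.7 kcal/mol for the ethyl member.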